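Let us put `C[CH:4](O)[C:6](C)(N)[NH:9][CH:5](C)C` on the board and begin where the forecaster began. The forecaster thought of a fragmentation in which a hydrogen wanders while a carbon skeleton comes apart. We can trace the atoms ourselves. H5 sits on C5, the methine carbon of the isopropyl group. C5 is bonded to N9, N9 to C6, and C6 to C4, the carbon that carries the hydroxyl group. As drawn, C6-C4 breaks, C5-H5 breaks, and C4-H5 forms. The products on the board are `C[C:5](C)=[NH+:9][C-:6](C)N`, drawn with a positive nitrogen next to a negative carbon, and `C[CH2:4]O`.

The forecaster reasoned that H5 would leave C5 as a hydride equivalent and that C6 would keep the electron pair. It reasoned that separated charges should cost dearly where nothing screens them. It argued that the angle at the moving hydrogen would depart from a straight line and that this should add to the cost. The amino group on C6 and the hydroxyl group on C4 were expected to offer scant help. From all this the forecaster concluded that the barrier should be very large and that the transition state should lie close to the products. For such a transition state it expected the new bond to H5 to be fairly short and the carbon-carbon bond to be well stretched.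

Now we turn to the optimised saddle point, where the reacting atoms form a ring of five atoms. We take the new bond to hydrogen as our starting question, and the structure has C4-H5 at 1.47 Å at the transition state. The forecast of 1.38 Å for C4-H5 came out 0.09 Å too short, which counts as a hit. The next question is how wide the gap between the two carbons has opened. At the start we find C6-C4 at 1.57 Å at the reactant end of the path. The saddle point geometry shows C6-C4 at 2.73 Å at the transition state. On this separation, the forecast of 2.25 Å for C6-C4 came out 0.48 Å too short.

How far have the bonds come in their electron count? A word on bookkeeping: the charges are IAO charges and the bond orders are of Wiberg's kind, in the IAO basis, at B3LYP-D3(BJ)/def2-SVP. In these terms, C6-C4 has covered 82% of the way to its product bond order at the transition state, while C4-H5 has covered 49% of the way to its product bond order. For the bond that gives up the hydrogen, C5-H5 has covered 49% of the way to its product bond order. Over the set, the three forming and breaking bonds have made 60% of their change in bond order on average. As to where the saddle point sits on the path, the blind forecast that the transition state would be late holds: the transition state is late.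

That leaves the height of the climb. Our convention: energies are given in electronic energy at ωB97M-V/def2-TZVP//B3LYP-D3(BJ)/def2-SVP in the gas phase, unless something else is named, and a barrier is counted from the minimum at the reactant end of the path. The calculation gives a barrier in electronic energy above the minimum at the reactant end of the path at ωB97M-V/def2-TZVP//B3LYP-D3(BJ)/def2-SVP in the gas phase that comes to 80.7 kcal/mol. Against that value, the blind forecast of 68.0 kcal/mol for the barrier in electronic energy above the minimum at the reactant end of the path at ωB97M-V/def2-TZVP//B3LYP-D3(BJ)/def2-SVP in the gas phase came out 12.7 kcal/mol too low.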